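Before anything can be claimed, the drawing has to be read: `Br/[CH:4]=[CH:6]/[CH:1]=[CH2:3].Fc1ccc([CH:7]=[O:9])cc1>>Fc1ccc([C@@H:7]2[CH2:3][CH:1]=[CH:6][C@@H:4](Br)[O:9]2)cc1`. The forecaster thought at once of a six-membered ring that would close through a single transition state. As drawn, from left to right, this step is a hetero-Diels-Alder reaction of a diene with a heterodienophile. As for the molecules, partner A is `[CH2:3]=[CH:1]/[CH:6]=[CH:4]/Br`, which bears C1, C3, C4 and C6, and partner B is `[O:9]=[CH:7]c1ccc(F)cc1`, which bears C7 and O9. Two bonds form, C3-C7 and C4-O9. C1-C6 rises to a double bond, and C3-C1, C6-C4 and C7-O9 each drop to a single bond. The new ring holds O9 between C4 and C7, with the bromine on C4 and the fluorophenyl group on C7.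

What would have to be known about those two new bonds? The forecaster reasoned that the polar carbonyl would keep them out of step. It reasoned that C7 would be the electrophilic site and C3 the nucleophilic end. The forecaster argued that oxygen would be a poorer partner for C4 and that the bromine would draw density from that terminus. From this it expected C3-C7 to be the shorter forming bond at the transition state and C4-O9 to be noticeably longer.

How high should the climb be? The forecaster judged that the fluorophenyl group would have to twist out of conjugation with the carbonyl as C7 pyramidalised, and that this would cost energy. It expected a deactivated diene and a conjugated aryl aldehyde to put the barrier in the upper part of the range for uncatalysed additions of this kind. The forecaster inferred that a high barrier and a moderate release of energy would place the transition state at a central position on the path.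

Now the calculation has to answer, and the climb comes first. Unless the sentence names something else, read every energy as electronic energy at ωB97M-V/def2-TZVP on geometries from B3LYP-D3(BJ)/def2-SVP in the gas phase and every barrier as measured from the separated molecules. This step's numbers are for its exo transition state, which lies above the endo one. An opening figure is a 23.0 kcal/mol barrier at B3LYP-D3(BJ)/def2-SVP in the gas phase, in electronic energy, above the separated molecules. The figure to test is a 27.4 kcal/mol barrier at ωB97M-V/def2-TZVP//B3LYP-D3(BJ)/def2-SVP in the gas phase, in electronic energy, above the separated molecules. The blind forecast of 28.0 kcal/mol for the barrier in electronic energy above the separated molecules at ωB97M-V/def2-TZVP//B3LYP-D3(BJ)/def2-SVP in the gas phase was 0.6 kcal/mol too high, which counts as a hit.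

What is paid to bend the two molecules into shape? The electronic distortion energy of partner B at B3LYP-D3(BJ)/def2-SVP in the gas phase, 14.0 kcal/mol, is smaller than that of partner A, 28.5 kcal/mol. Against that stands an electronic interaction energy of -19.4 kcal/mol between the two distorted partners at the transition state at B3LYP-D3(BJ)/def2-SVP in the gas phase. And where does the path end? It ends with a -29.0 kcal/mol reaction energy at ωB97M-V/def2-TZVP//B3LYP-D3(BJ)/def2-SVP in the gas phase, in electronic energy, between the separate, relaxed molecules of the two sides.

Which pair of frontier orbitals faces the narrower gap? The gap from the HOMO of partner A to the LUMO of partner B at B3LYP-D3(BJ)/def2-SVP, 4.5 eV, is smaller than the gap from the HOMO of partner B to the LUMO of partner A at B3LYP-D3(BJ)/def2-SVP, 5.9 eV. Charge and bond order need a definition before they can be used: by bond order is meant the Wiberg bond order in the IAO basis, by charge the IAO charge, at B3LYP-D3(BJ)/def2-SVP. Which way does charge travel? Partner A has given up 0.20 e of charge at the transition state, and partner B has taken up 0.20 e of charge at the transition state.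

How long are the forming bonds at the saddle point? The optimised structure has C3-C7 measuring 2.07 Å at the transition state. The forecast of 2.05 Å for C3-C7 was 0.02 Å too short, which counts as a hit. For the carbon-oxygen bond, the same structure has C4-O9 measuring 1.95 Å. The forecast of 2.55 Å for C4-O9 was 0.60 Å too long. The finished ring has C3-C7 measuring 1.53 Å at the product end of the path and C4-O9 measuring 1.36 Å.

One question remains: how far has each bond travelled? The saddle point carries C3-C7 with a bond order of 0.47 at the transition state and C4-O9 with a bond order of 0.40. Along the four-carbon chain stand C3-C1 with a bond order of 1.39, C1-C6 with a bond order of 1.46 and C6-C4 with a bond order of 1.38. The carbonyl has C7-O9 with a bond order of 1.38. C3-C7 has covered 48% of the way to its product bond order, and C4-O9 has covered 38% of the way to its product bond order. On average the two forming bonds stand at 43% of their change in bond order. The same structure has a synchronicity of 0.88 at the transition state. The blind forecast that the transition state would be central holds: the transition state is central.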